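How much does the barrier of this step depend on the level of theory?

Let us start with what sits on the reacting atoms, because the drawing already tells us a good deal: `CC(C)C(C)(C)[C:4]#[CH:6].C[S:2][OH:7]>>CC(C)C(C)(C)[C:4](=[CH2:6])[S@@:2](C)=[O:7]`. In the alkyne, C4 carries a carbon that has two methyl groups and an isopropyl group on it and no hydrogen at all. C6, at the other end of the triple bond, carries one hydrogen and nothing else. In the other molecule, S2 carries a methyl group and O7, and O7 carries H7.

Now compare the two sides of the drawing. H7 has left O7 and stands on C6, which now has two hydrogens. S2 is joined to C4, and the carbon-carbon triple bond is drawn as a double bond. Oxygen stays on sulfur throughout, and the S2-O7 single bond becomes a double bond. Written as bond changes, C6-H7 forms, C4-S2 forms and O7-H7 breaks. That makes two bonds formed and one broken.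

The step drawn here, read from left to right, is a syn addition of a sulfenic acid to an alkyne over five centres, giving the vinyl sulfoxide.

The saddle point and the minima on both sides were optimised at B3LYP-D3(BJ)/def2-SVP. Each of the three other levels is a single point on those structures: the energy is evaluated anew, and the atoms stay where that optimisation left them. This gives your question a clear form. Which way does the barrier shift at each other level? By how much? And what are the barriers themselves? We need one convention before any number. The setting, unless another is named: electronic energy, B3LYP-D3(BJ)/def2-SVP, the gas phase; a barrier is measured from the separated molecules.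

Let us take the shifts first, and begin with the level that uses its own functional. Here, from B3LYP-D3(BJ)/def2-SVP to M06-2X/def2-TZVP//B3LYP-D3(BJ)/def2-SVP the barrier, counted from the separated molecules, rises by 7.4 kcal/mol; both barriers are in electronic energy in the gas phase.

Two single points remain, and they share one functional and differ in basis set. For the first of these, from B3LYP-D3(BJ)/def2-SVP to ωB97X-D/6-311+G(d,p)//B3LYP-D3(BJ)/def2-SVP the barrier, counted from the separated molecules, rises by 9.1 kcal/mol; both barriers are in electronic energy in the gas phase. For the second, from B3LYP-D3(BJ)/def2-SVP to ωB97X-D/def2-TZVP//B3LYP-D3(BJ)/def2-SVP the barrier, counted from the separated molecules, rises by 6.6 kcal/mol; both barriers are in electronic energy in the gas phase.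

With the shifts in hand, we can write down the barriers in the same order. The level of the optimisation has a 7.1 kcal/mol barrier above the separated molecules, in electronic energy at B3LYP-D3(BJ)/def2-SVP in the gas phase. The opening single point yields a 14.5 kcal/mol barrier above the separated molecules, in electronic energy at M06-2X/def2-TZVP//B3LYP-D3(BJ)/def2-SVP in the gas phase. The next one yields a 16.2 kcal/mol barrier above the separated molecules, in electronic energy at ωB97X-D/6-311+G(d,p)//B3LYP-D3(BJ)/def2-SVP in the gas phase. The remaining one yields a 13.7 kcal/mol barrier above the separated molecules, in electronic energy at ωB97X-D/def2-TZVP//B3LYP-D3(BJ)/def2-SVP in the gas phase.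

You may also ask about the two ends of the step, the separated molecules on the left and the product on the right. What energy lies between them at each level? The level of the optimisation has a reaction energy of -24.3 kcal/mol between the separate, relaxed molecules of the two sides, in electronic energy at B3LYP-D3(BJ)/def2-SVP in the gas phase. Going through the single points in the same order, we meet a reaction energy of -24.9 kcal/mol between the separate, relaxed molecules of the two sides, in electronic energy at M06-2X/def2-TZVP//B3LYP-D3(BJ)/def2-SVP in the gas phase. Next stands a reaction energy of -20.5 kcal/mol between the separate, relaxed molecules of the two sides, in electronic energy at ωB97X-D/6-311+G(d,p)//B3LYP-D3(BJ)/def2-SVP in the gas phase. The list closes with a reaction energy of -28.5 kcal/mol between the separate, relaxed molecules of the two sides, in electronic energy at ωB97X-D/def2-TZVP//B3LYP-D3(BJ)/def2-SVP in the gas phase.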